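`[CH2:9]=[N+:7]=[N-:8].CC(C)[C:6]#[CH:4]>>CC(C)[C:6]1=[CH:4][N:8]=[N:7][CH2:9]1`

`[CH2:9]=[N+:7]=[N-:8].Fc1ccc([C:6]#[CH:4])cc1>>Fc1ccc([C:6]2=[CH:4][N:8]=[N:7][CH2:9]2)cc1`

One class holds both reactions shown: taken from left to right as drawn, either one is a 1,3-dipolar cycloaddition of a diazo compound to an alkyne.

The single change between the two structures is the group on C6: an isopropyl group in the isopropyl member, a 4-fluorophenyl group in the 4-fluorophenyl member. The rest of the drawing is common to both reactions. Left-hand side: two separate molecules. One is the diazo compound, a chain of three atoms with the methylene end C9, the central N7 carrying a formal plus charge and the terminal N8 carrying a formal minus charge. The other is a terminal alkyne, with C6 triple-bonded to C4 and a hydrogen on C4. Right-hand side: one neutral molecule holding a five-membered ring of C6, C4, N8, N7 and C9. New on this side: C9-C6 and N8-C4, two new bonds closing the ring. Gone: the triple bond and the double bond at carbon. C6-C4 drops to a double bond, and C9-N7 drops to a single bond. Placement, on each side: the changed group sits directly on C6, an atom whose bonds change. The isopropyl group is attached there through its central carbon. The 4-fluorophenyl group is attached through a benzene ring carbon, and its fluorine stands at the ring position opposite that attachment.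

The four numbers rest on the structures optimised in the gas phase; either member's reaction energy is a difference between the separate, relaxed molecules of the two sides: right-hand side less left-hand side; two reaction energies within 1.0 kcal/mol of each other are too close to call; otherwise the more negative one is named as the lower; the level B3LYP-D3(BJ)/def2-SVP and electronic energy are common to the four reaction energies.

In the gas phase the isopropyl member shows a reaction energy of -54.2 kcal/mol, the 4-fluorophenyl member one of -54.9 kcal/mol; neither is named as the lower, since 0.7 kcal/mol is too close to call.

The isopropyl member's reaction energy in a conductor-like polarizable continuum model of acetonitrile amounts to -56.3 kcal/mol, the 4-fluorophenyl member's to -57.5 kcal/mol; the 4-fluorophenyl member's reaction energy is the lower of the two, by 1.2 kcal/mol.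

The 4-fluorophenyl member's reaction energy less the isopropyl member's equals the energy of an exchange on paper, in which the 4-fluorophenyl member's reaction runs forwards and the isopropyl member's backwards.

Putting the conductor-like model of acetonitrile in place of the gas phase shifts the isopropyl member's reaction energy by -2.1 kcal/mol and the 4-fluorophenyl member's by -2.6 kcal/mol; with its sign, the difference is -0.7 kcal/mol before and -1.2 kcal/mol after the change, 0.5 kcal/mol apart.

From 315 reactions of this class 329 pairs were formed and counted: a pair's difference changes by a median of 0.6 kcal/mol, against 1.0 kcal/mol for a reaction energy alone, both as sizes; in eight pairs out of ten the change is 1.6 kcal/mol or less; ranking is possible in the gas phase for 261 pairs: in the conductor-like model of acetonitrile the ranking comes out the same in 227, opposite in none, too close to call in 34; this pair was itself counted.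

If a further pair from the class is to be judged, take the difference as it stands in the gas phase and use that value in the conductor-like model of acetonitrile: eight pairs out of ten stay within 1.6 kcal/mol; the lower member stays the lower in 227 of 261 pairs that can be ranked; one reaction energy alone shifts by 1.0 kcal/mol in the median, more than the 0.6 kcal/mol of a difference but short of double; whether the continuum model is right in itself, these counts do not say.

The rule, applied to this pair, misses by 0.5 kcal/mol, within the 1.6 kcal/mol allowed; no ranking can be given in the gas phase; in the conductor-like model of acetonitrile the 4-fluorophenyl member is the lower.

How often such an estimate holds was counted on some computed cases of the class; for further cases it may hold less often.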